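In the step `CO[B:9](OC)[CH2:7][CH:2]=[CH2:1].CC[CH:5]=[O:8]>>CC[C@H:5]([CH2:1][CH:2]=[CH2:7])[O:8][B:9](OC)OC`, which bonds form and break between which labelled atoms, and what does the calculation give for the barrier of this step and for its class? The step drawn here, read from left to right, is an allylboration of an aldehyde. B9 of `CO[B:9](OC)[CH2:7][CH:2]=[CH2:1]`, dimethyl allylboronate, carries two methoxy groups and the methylene carbon C7 of an allyl chain, whose C2 is joined by a double bond to the terminal methylene carbon C1. C5 of `CC[CH:5]=[O:8]`, propanal, is the aldehyde carbon: it carries a hydrogen and an ethyl group and is joined by a double bond to O8. C1-C5 forms and B9-O8 forms, while C7-B9 breaks. C1-C2 drops to a single bond, C2-C7 rises to a double bond, and O8-C5 drops to a single bond. At the saddle point the atoms C1, C2, C7, B9, O8 and C5 form a ring of six atoms, a boat. The product `[CH2:7]=[CH:2][CH2:1][C@@H:5](CC)[O:8][B:9](OC)OC` is a borate ester: B9 carries three oxygen atoms, and C5 is a stereocentre, drawn as one configuration, carrying a hydrogen, the ethyl group, O8 and C1, with C7 as the terminal methylene carbon of the new double bond. Barriers are heights above the separated molecules; one level serves throughout, B3LYP-D3(BJ)/def2-SVP, and the energies are electronic; every structure stays as optimised in the gas phase; a solvent model changes the energy alone. This step has a barrier of 7.0 kcal/mol in the gas phase and one of 7.4 kcal/mol in a conductor-like polarizable continuum model of toluene: a change of +0.4 kcal/mol. Across the 56 steps counted in this class, eight of ten shifts lie from +0.4 kcal/mol to +1.3 kcal/mol, around a median of +0.7 kcal/mol; this step belongs to those counted and lies at the lower edge of that span. When a further step of the class is taken up, the barrier in the gas phase plus 0.7 kcal/mol serves as the estimate of the one in the conductor-like model of toluene; the margin on that is 0.6 kcal/mol (so far does the span reach from its median); such a margin leaves the continuum model's own error aside; at 0.6 kcal/mol the margin is over half of the median's 0.7 kcal/mol: the rule says which way the barrier shifts rather than how far. With this step's own numbers the rule reads 7.0 kcal/mol plus 0.7 kcal/mol, or 7.7 kcal/mol, beside 7.4 kcal/mol computed in the conductor-like model of toluene; the two lie 0.3 kcal/mol apart, inside the margin; the barrier in the gas phase, left as it is, lies 0.4 kcal/mol from the value computed in the conductor-like model of toluene.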